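Which groups sit on the atoms that react? The reaction as drawn is `O=[S@@:5]1[CH2:1][CH:6]=[CH:7][C@@H:8](c2cccc(Cl)c2)[O:3]1>>O=[S:5]=[O:3].Clc1cccc(/[CH:8]=[CH:7]\[CH:6]=[CH2:1])c1`. The step drawn here, read from left to right, is a retro-hetero-Diels-Alder loss of sulfur dioxide from a sultine to a diene.

What stands on the left? One molecule, the sultine, a ring of six atoms running S5, C1, C6, C7, C8, O3 and back to S5. Sulfur S5 is bonded to C1 and O3 and carries an oxygen outside the ring through a double bond. C1 is a methylene group between S5 and C6. C8 is bonded to O3 and carries one hydrogen and a phenyl ring with chlorine in the meta position. C6 and C7 are joined by the double bond of the ring. S5 and C8 are both stereocentres as drawn.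

What stands on the right? Two molecules: sulfur dioxide, in which S5 holds O3 and the second oxygen, and an open-chain diene, running from the methylene end C1 through C6 and C7 to C8, which carries the chlorophenyl group. As drawn, that group and C6 are cis across C7-C8.

Which bonds change? Two bonds break: C1-S5 is lost, and C8-O3 is lost. C1-C6 rises to a double bond. C7-C8 rises to a double bond. O3-S5 rises to a double bond. C6-C7 drops to a single bond.

One set of geometries, optimised at B3LYP-D3(BJ)/def2-SVP, serves both levels; electronic energies in the gas phase are used throughout; by reaction energy is meant the difference between the separate, relaxed molecules of the two sides.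

At B3LYP-D3(BJ)/def2-SVP this step's reaction energy is 12.4 kcal/mol; at ωB97M-V/def2-TZVP it is 8.6 kcal/mol; that is a shift of -3.8 kcal/mol.

In this class, with 326 steps counted, the shift has a median of -5.8 kcal/mol, eight of ten from -6.9 kcal/mol to -4.1 kcal/mol; this step is among those counted and lies over that span.

With a further step of this class in hand, the estimate of the reaction energy at ωB97M-V/def2-TZVP is the value at B3LYP-D3(BJ)/def2-SVP less 5.8 kcal/mol, give or take 1.7 kcal/mol, as far as that span reaches from the median; it is the shift's spread that the margin measures: how near either level comes to the true value is another matter.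

For this step the rule yields 12.4 kcal/mol less 5.8 kcal/mol, that is 6.6 kcal/mol; the value computed at ωB97M-V/def2-TZVP is 8.6 kcal/mol, a gap of 2.0 kcal/mol, outside the margin.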